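The structures as drawn, `C(/C(N1CCC=CC1=O)=O)=C\c1c(C)nc(/[CH:4]=[CH:1]/C(N2C(C=CCC2)=O)=O)c(n1)C.[cH:6]1o[cH:9][cH:2][cH:7]1>>C1C(=O)N(C([C@H:1]2[C@H:6]3O[C@@H:9]([C@@H:4]2c2nc(c(/C=C/C(=O)N4C(=O)C=CCC4)nc2C)C)[CH:2]=[CH:7]3)=O)CCC=1`, show which groups border the reacting atoms. In the substrate, C1 carries a carbonyl group whose nitrogen belongs to an unsaturated ring with a second carbonyl group, and C4 carries the ring with two nitrogen atoms and two methyl groups. That ring also bears another alkene arm with the same carbonyl substituent, and this arm appears unchanged in the product. In the furan, C9 and C6 are the carbons bonded to the ring oxygen, and C2 and C7 lie between them.

Reading across to the product, C4-C9 forms and C1-C6 forms, and these new bonds close a ring bridged by the furan oxygen. C4-C1, C9-C2 and C7-C6 each drop to a single bond, and C2-C7 rises to a double bond. Read left to right, the step is a Diels-Alder reaction.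

The drawing leaves several matters open, and the alkene carbons C1 and C4 plainly bear different groups. For the discussion below, bond orders (Wiberg) and charges were computed with GFN2-xTB. How far has each new bond formed at the transition state, and are the two alike? Which partner gives up electrons there? What is the barrier, and what reaction energy belongs to the step? Behind both energies and geometries stands the neural network potential OrbMol v2. The potential imitates ωB97M-V with def2-TZVPD. A small network trained on similar steps at the potential's target DFT level corrected both geometries and energies.

The optimised saddle point has lengths of 1.92 Å for C4-C9 and 2.29 Å for C1-C6 at the saddle. In bond order, the calculation returns C4-C9 with a bond order of 0.47 and C1-C6 with a bond order of 0.28. The alkene bond of the substrate stands as C4-C1 with a bond order of 1.35. Within the furan ring the computed structure has C9-C2 with a bond order of 1.24, C2-C7 with a bond order of 1.57 and C7-C6 with a bond order of 1.32. Between the partners, the furan has given up electron density at the transition state, and the substrate has taken up electron density at the saddle point.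

On that footing, values are gas-phase electronic energy, counted from the partners' complex. The computation yields a barrier of 28.1 kcal/mol. For the overall step, the computed result is a reaction energy of 0.4 kcal/mol between the two end minima. The start is one located arrangement of the partners, in one conformer, which need not be the lowest. The carbonyl group on the alkene lies away from the diene (exo), and the other approach is not told here.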